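`C1COC([c:10]2[n:11][n:6][cH:5][n:2][n:1]2)O1.[CH:7]#[CH:4]`

I start with the atoms that have to react. C10 sits in a six-membered ring of four nitrogens and two carbons, and it carries a five-membered ring with two oxygens. C5 stands opposite C10 in that ring and carries a hydrogen. The neighbours of C5 are N2 and N6; those of C10 are N1 and N11. The partner is two carbons, C4 and C7, joined by a triple bond, each with its hydrogen.

I write the step down: `C1COC([c:10]2[n:11][n:6][cH:5][n:2][n:1]2)O1.[CH:7]#[CH:4]>>C1COC([C@:10]23[N:11]=[N:6][C@H:5]([N:2]=[N:1]2)[CH:7]=[CH:4]3)O1`. The step drawn here, read from left to right, is a Diels-Alder reaction of an azine with an alkyne. Two bonds form, C5-C7 and C10-C4. C7-C4 drops to a double bond. C5-N2, C5-N6, N1-C10 and N11-C10 each drop to a single bond. N2-N1 and N6-N11 each rise to a double bond.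

How high is the pass to that product? And which number do I mean when I say the barrier? I fix my convention now. The setting, unless another is named: electronic energy, ωB97M-V/def2-TZVP//B3LYP-D3(BJ)/def2-SVP, the gas phase, with a barrier measured from the separated molecules. Here the climb comes out as a 15.4 kcal/mol barrier at ωB97M-V/def2-TZVP//B3LYP-D3(BJ)/def2-SVP in the gas phase, in electronic energy, above the separated molecules.

Now I walk through the kinds of energy. I take the zero-point energy next, and the calculation gives a 16.7 kcal/mol barrier at ωB97M-V/def2-TZVP//B3LYP-D3(BJ)/def2-SVP in the gas phase, in electronic energy with zero-point energy, above the separated molecules. Going from electronic energy to electronic energy with zero-point energy at B3LYP-D3(BJ)/def2-SVP in the gas phase raises the barrier, counted from the separated molecules, by 1.3 kcal/mol. For enthalpy I have a 15.5 kcal/mol barrier at ωB97M-V/def2-TZVP//B3LYP-D3(BJ)/def2-SVP in the gas phase, in enthalpy, above the separated molecules. Going from electronic energy to enthalpy at B3LYP-D3(BJ)/def2-SVP in the gas phase moves the barrier, counted from the separated molecules, by 0.1 kcal/mol: the two values count as about the same.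

The free energy of activation is the free-energy difference between the saddle point and the separated starting molecules in their standard state. The harmonic treatment gives a 28.1 kcal/mol barrier at ωB97M-V/def2-TZVP//B3LYP-D3(BJ)/def2-SVP in the gas phase, in free energy (harmonic, 1 atm), above the separated molecules. Going from electronic energy to free energy (harmonic, 1 atm) at B3LYP-D3(BJ)/def2-SVP in the gas phase raises the barrier, counted from the separated molecules, by 12.7 kcal/mol. With the low modes treated after Grimme, I get a 27.8 kcal/mol barrier at ωB97M-V/def2-TZVP//B3LYP-D3(BJ)/def2-SVP in the gas phase, in free energy (low modes after Grimme, 1 atm), above the separated molecules. Going from electronic energy to free energy (low modes after Grimme, 1 atm) at B3LYP-D3(BJ)/def2-SVP in the gas phase raises the barrier, counted from the separated molecules, by 12.4 kcal/mol. Now I change the standard state and return to the harmonic treatment, which gives a 26.2 kcal/mol barrier at ωB97M-V/def2-TZVP//B3LYP-D3(BJ)/def2-SVP in the gas phase, in free energy (harmonic, 1 M), above the separated molecules. Going from electronic energy to free energy (harmonic, 1 M) at B3LYP-D3(BJ)/def2-SVP in the gas phase raises the barrier, counted from the separated molecules, by 10.8 kcal/mol. Both changes at once bring me to a 25.9 kcal/mol barrier at ωB97M-V/def2-TZVP//B3LYP-D3(BJ)/def2-SVP in the gas phase, in free energy (low modes after Grimme, 1 M), above the separated molecules. Going from electronic energy to free energy (low modes after Grimme, 1 M) at B3LYP-D3(BJ)/def2-SVP in the gas phase raises the barrier, counted from the separated molecules, by 10.5 kcal/mol.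

Next I hold the geometries still and swap the level of theory. On the geometries optimised at B3LYP-D3(BJ)/def2-SVP, the saddle point's and those of the minima on both sides, the barrier in electronic energy above the separated molecules in the gas phase comes to 10.7 kcal/mol at B3LYP-D3(BJ)/def2-SVP, 10.9 kcal/mol at M06-2X/6-31G(d), 10.2 kcal/mol at PBE0-D3(BJ)/def2-TZVP, 16.4 kcal/mol at ωB97X-D/6-311+G(d,p) and 15.4 kcal/mol at ωB97M-V/def2-TZVP. I take the comparisons one at a time. In electronic energy in the gas phase, the change from B3LYP-D3(BJ)/def2-SVP to M06-2X/6-31G(d)//B3LYP-D3(BJ)/def2-SVP moves the barrier, counted from the separated molecules, by 0.2 kcal/mol: the two values count as about the same. Then, in electronic energy in the gas phase, the change from B3LYP-D3(BJ)/def2-SVP to PBE0-D3(BJ)/def2-TZVP//B3LYP-D3(BJ)/def2-SVP moves the barrier, counted from the separated molecules, by 0.5 kcal/mol: the two values count as about the same. Then, in electronic energy in the gas phase, the change from B3LYP-D3(BJ)/def2-SVP to ωB97X-D/6-311+G(d,p)//B3LYP-D3(BJ)/def2-SVP raises the barrier, counted from the separated molecules, by 5.7 kcal/mol.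

Where does the step lead? The step comes to a -38.3 kcal/mol reaction energy at ωB97M-V/def2-TZVP//B3LYP-D3(BJ)/def2-SVP in the gas phase, in electronic energy, between the minima at the two ends of the path. It also comes to a -36.9 kcal/mol reaction energy at B3LYP-D3(BJ)/def2-SVP in the gas phase, in electronic energy, between the minima at the two ends of the path.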